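Start with the groups you can read straight off the drawing: `O=[N+]([O-])c1cccc([C:8]#[N+:9][N-:3][C:5](c2ccccc2)=[O:4])c1>>O=[N+]([O-])c1cccc(-[c:8]2[o:4][c:5](-c3ccccc3)[n:3][n:9]2)c1`. On the left, C8 carries a phenyl ring with a nitro group in the meta position, and C5 carries an unsubstituted phenyl ring. As drawn, from left to right, this step is a ring closure of an N-acyl nitrile imine to a 1,3,4-oxadiazole.

What does the open molecule look like between those two rings? You can trace five atoms in a row: C8, N9, N3, C5 and O4. C8 and N9 share a triple bond. N9 bears a formal positive charge, and its neighbour N3 bears a formal negative charge. N3 is singly bonded to C5, and C5 holds O4 as a carbonyl oxygen. Apart from the charges inside the nitro group, those two formal charges are the only ones in the molecule, and they cancel.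

Which atoms meet? The two ends of that chain, C8 and O4. C8-O4 forms, and it is the one new bond of this step. No bond breaks outright, and no hydrogen moves. The other changes are changes of bond order. C5-O4 drops to a single bond. N3-C5 rises to a double bond. C8-N9 goes from a triple bond to a double bond, as you can see if you write the ring with alternating bonds.

What do you end up with? The product is `O=[N+]([O-])c1cccc(-c2nnc(-c3ccccc3)o2)c1`, with a new five-membered ring of one oxygen, two nitrogens and two carbons. Its two carbons carry the same two rings as at the start, and both nitrogens are now neutral as drawn.

On geometries from B3LYP-D3(BJ)/def2-SVP throughout: electronic energies in the gas phase, with barriers from the reactant at its lowest located minimum. This step's barrier is 8.1 kcal/mol at M06-2X/def2-TZVP and 4.8 kcal/mol at ωB97M-V/def2-TZVP: it moves by -3.3 kcal/mol. For that change the class's median is -3.3 kcal/mol over 44 steps computed alike; eight of ten lie between -3.6 kcal/mol and -3.2 kcal/mol; this step lies inside that span. The barrier at M06-2X/def2-TZVP with the class's median added came within 0.3 kcal/mol of the barrier at ωB97M-V/def2-TZVP in eight of ten or more of these steps: allow for as much on a next step of the class. For this step too the sum came within the allowance: 4.8 kcal/mol, 0.0 kcal/mol from its barrier at ωB97M-V/def2-TZVP.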